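`[H]/[N:5]=[C:2](\C)[C:6](=C)[C:9](C)=O`

Bonds to track: C9-N5 forms and C9-C6 breaks. In the reactant the acetyl carbon C9 is bonded to C6; in the product it is bonded to N5. Next to these, C6-C2 rises to a double bond and C2-N5 drops to a single bond. The four reacting atoms C9, N5, C2 and C6 form a four-membered ring at the saddle point. Net: an acyl group changes place from carbon to nitrogen, and the product is an allene bearing an amide nitrogen.

The pair. Methyl member: `[H]/[N:5]=[C:2](\C)[C:6](=C)[C:9](C)=O>>C=[C:6]=[C:2](C)[NH:5][C:9](C)=O`. Hydrogen member: `[H]/[N:5]=[CH:2]/[C:6](=C)[C:9](C)=O>>C=[C:6]=[CH:2][NH:5][C:9](C)=O`. The only change is the group on C2, methyl against hydrogen. C2 itself neither gains nor breaks a bond to another atom, but it is in the ring, it is bonded to both N5 and C6, and both of its ring bonds change order. The varied group is therefore one atom away from each end of the acyl shift.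

Questions for later me. What does the methyl group on C2 do to the barrier? How far has each of the two acyl bonds come at each saddle point? Do the charges on C9, N5 and C6 respond to the group? Where does each step come out in energy?

Convention for the notes: energies are given in electronic energy at B3LYP-D3/TZVP in the gas phase, unless something else is named, and a barrier is counted from the reactant as the data set optimised it on its own. The energies are the RGD1 data set's own, at B3LYP-D3/TZVP; the set assigned each saddle point to its reaction with a trained classifier and reports no path followed from any of them at a DFT level; bond orders and charges are ours, at B3LYP-D3(BJ)/def2-SVP on the data set's geometries.

On the barrier, the calculation gives this result: going from the hydrogen member to the methyl member lowers the barrier in electronic energy at B3LYP-D3/TZVP in the gas phase (above the reactant as the data set optimised it on its own) by 4.6 kcal/mol, from 52.8 kcal/mol to 48.2 kcal/mol.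

Now the two saddle points side by side. For what follows, bond orders are Wiberg bond orders in the IAO basis and charges are IAO charges, at B3LYP-D3(BJ)/def2-SVP on the data set's geometries.

N5 is a direct neighbour of C2, and the bond to ask about is the new one at nitrogen. The calculation finds that the share of its change in bond order that N5-C9 has made at the transition state of the hydrogen member, 64%, and the share of its change in bond order that C9-N5 has made at the transition state of the methyl member, 66%, are about the same.

C6 is the other neighbour of C2. For the bond broken there, the calculation finds that the share of its change in bond order that C9-C6 has made at the transition state of the hydrogen member, 52%, and that at the transition state of the methyl member, 55%, are about the same.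

Then the charges on the three atoms that trade the acyl group. For the migrating carbon, the charge on C9 at the transition state of the hydrogen member, 0.40 e, and that at the transition state of the methyl member, 0.40 e, are about the same. For the nitrogen that receives it, the charge on N5 at the transition state of the hydrogen member, -0.26 e, and that at the transition state of the methyl member, -0.26 e, are about the same. For the carbon that gives it up, the charge on C6 at the transition state of the hydrogen member, -0.15 e, and that at the transition state of the methyl member, -0.17 e, are about the same.

How each saddle point is placed between its two sides: the transition state of the hydrogen member is central, whereas the transition state of the methyl member is late.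

What remains is the energy of the product side, where the calculation finds that the reaction energy in electronic energy at B3LYP-D3/TZVP in the gas phase (between the molecules of the two sides, each as the data set optimised it on its own) for the hydrogen member, 1.4 kcal/mol, is lower than that for the methyl member, 4.2 kcal/mol.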